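Take the step as drawn, and keep your eye on what sits at the reacting atoms: `CC(=O)OCc1cccc[n:3]1.C[C:6](=[O:9])[O:7][OH:4]>>CC(=O)OCc1cccc[n+:3]1[O-:4].C[C:6]([OH:9])=[O:7]`. The step drawn here, read from left to right, is an oxidation of a pyridine at nitrogen to its N-oxide by a peracid.

What sits at the nitrogen of the first molecule? N3 is a member of a six-membered ring with five carbons, and it is bonded to two of them. One of these ring carbons bears a hydrogen. The other bears a methylene carbon, and that methylene carbon carries the single-bonded oxygen of an ester group. N3 itself has no hydrogen and no formal charge.

And the second molecule? It is peracetic acid: C6 bears a methyl group, is double-bonded to O9 and is single-bonded to O7. From O7 the chain runs on to O4, and O4 bears H4.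

Which bonds change? Two break and two form. O4 passes from O7 to N3: O4-O7 breaks, and N3-O4 forms. H4 passes from O4 to O9: O4-H4 breaks, and H4-O9 forms. C6-O9 drops to a single bond, and O7-C6 rises to a double bond.

What do you have once these changes are made? N3 carries a formal positive charge, and O4, bonded to N3 alone, carries a formal negative charge. The other product is acetic acid, with O7 as the doubly bonded oxygen on C6 and O9 as the oxygen bearing H4.

No structure was relaxed in a solvent model: each such model acts on the gas-phase geometries as they are; every barrier is taken from the separated molecules; the barriers told here are electronic energies, all at B3LYP-D3(BJ)/def2-SVP. This step's barrier is 7.4 kcal/mol in the gas phase and 5.9 kcal/mol in a conductor-like polarizable continuum model of toluene; that makes a shift of -1.5 kcal/mol. In the class as counted, 57 steps, the median of the shifts is -2.4 kcal/mol, and -2.8 kcal/mol to -1.7 kcal/mol is the span of eight in ten; this step belongs to those counted and lies above that span. When a further step of the class is taken up, take 2.4 kcal/mol off its barrier in the gas phase to estimate the one in the conductor-like model of toluene; that estimate has a margin of 0.7 kcal/mol, the span's greatest distance from the median; the margin speaks of the shift alone and leaves open whether the continuum model is right. On the present step 7.4 kcal/mol less 2.4 kcal/mol comes out at 5.0 kcal/mol; the barrier computed in the conductor-like model of toluene is 5.9 kcal/mol; the two lie 0.9 kcal/mol apart, outside the margin; had nothing been taken off, 1.5 kcal/mol would lie between the two. With the geometries unchanged, a better level, ωB97M-V/def2-TZVP, gives this step a gas-phase barrier of 19.5 kcal/mol.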